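The bonds to account for in `N#CC[C@H:1]1[CH:8]=[CH:5][CH2:3][O:9][S@:6]1=O>>N#CC/[CH:1]=[CH:8]/[CH:5]=[CH2:3].O=[S:6]=[O:9]` are C1-S6 and C3-O9, and both break. The step drawn here, read from left to right, is a retro-hetero-Diels-Alder loss of sulfur dioxide from a sultine to a diene.

The left side is one molecule, a six-membered ring whose members run C1, C8, C5, C3, O9, S6 and back to C1. The ring holds one carbon-carbon double bond, C8-C5. S6 bears a second oxygen outside the ring, drawn double to sulfur, and both S6 and C1 are drawn as stereocentres. C1 carries one hydrogen and a cyanomethyl group, C3 is a methylene with two hydrogens, and C8 and C5 carry one hydrogen each.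

The right side is two molecules. One is the open-chain diene `[CH2:3]=[CH:5]/[CH:8]=[CH:1]/CC#N`, in which C3 is a methylene end and the C1-C8 double bond is drawn trans. The other is `O=[S:6]=[O:9]`, in which S6 holds O9 and the second oxygen. No bond joins two atoms that were apart on the left. The new bonds on the product side are changes of order between atoms already joined: C1-C8 rises to a double bond, C5-C3 rises to a double bond, O9-S6 rises to a double bond, and C8-C5 drops to a single bond.

Both levels are run on one set of geometries, from B3LYP-D3(BJ)/def2-SVP; the comparison is of electronic energies in the gas phase; each reaction energy is taken between the separate, relaxed molecules of the two sides. At B3LYP/def2-SVP this step's reaction energy is 6.0 kcal/mol; at B3LYP-D3(BJ)/def2-SVP it is 13.7 kcal/mol, a shift of +7.7 kcal/mol. In this class, with 326 steps counted, the same change of level shifts the reaction energy by +7.7 kcal/mol in the median, by +6.0 kcal/mol to +8.9 kcal/mol in eight of ten; this step, one of those counted, lies inside that span. On a further step of the class, add 7.7 kcal/mol to the value at B3LYP/def2-SVP, and the result estimates that step's reaction energy at B3LYP-D3(BJ)/def2-SVP, allowing 1.7 kcal/mol (how far that span reaches from its median); the margin is on the shift between the two levels alone, not on how accurate either level is. Worked on this step, 6.0 kcal/mol plus 7.7 kcal/mol makes 13.7 kcal/mol: the value at B3LYP-D3(BJ)/def2-SVP, to the tenth. Oxidised sulfur needs a larger basis than def2-SVP. For steps of this kind the more reliable ωB97M-V/def2-TZVP puts the reaction energy about 6 kcal/mol lower than B3LYP-D3(BJ)/def2-SVP does, which would make it about +8 kcal/mol for this step.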